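Which groups sit at the reacting atoms? The step as drawn is `CC[N+:2](=[CH2:5])[O-:8].C/[CH:9]=[N:7]/C>>CC[N:2]1[CH2:5][C@@H:9](C)[N:7](C)[O:8]1`.

The step drawn here, read from left to right, is a 1,3-dipolar cycloaddition of a nitrone to an imine. This way round is one of two ways in which these two partners could add; calculation alone does not settle which way such partners take in an experiment.

What is each molecule? In the nitrone `[CH2:5]=[N+:2]([O-:8])CC`, N2 carries a positive charge, an ethyl group and O8, which bears the negative charge; a double bond joins N2 to the methylene end C5. In the imine `C/[CH:9]=[N:7]/C`, a double bond joins C9 to N7; C9 bears a methyl group and one hydrogen, and N7 bears a methyl group.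

Which bonds change? C5-C9 forms and O8-N7 forms. C5-N2 drops to a single bond, and C9-N7 drops to a single bond.

What is new in the product? The product `CC[N:2]1[CH2:5][C@@H:9](C)[N:7](C)[O:8]1` has a five-membered ring and no formal charges, and C9 is now a stereocentre.

What shape does the saddle point take? Its reacting atoms form a ring of five atoms, and it is endo: the methyl group on C9 points to the side of N2.

In the steps of this class two molecules meet at the saddle point; either barrier is a height above the separated molecules; energies, harmonic frequencies and geometries are from B3LYP-D3(BJ)/def2-SVP, gas phase. No vibration is ever at rest; what all of them keep at absolute zero is the zero-point energy, and its change enters the barrier. This step has an electronic barrier of 17.3 kcal/mol; with zero-point energy it stands at 19.0 kcal/mol: a correction of +1.7 kcal/mol. Counted over 65 of the class's steps, the correction has a median of +2.0 kcal/mol; the middle four fifths reach from +1.6 kcal/mol to +2.2 kcal/mol; the step told here lies inside that range. With only the electronic barrier of a further step in hand: add 2.0 kcal/mol, keep 0.4 kcal/mol as margin; at least four of five counted steps lay inside. The rule's answer for this step is 19.3 kcal/mol, the calculated barrier 19.0 kcal/mol; they part by 0.3 kcal/mol: inside the margin.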